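Notes to self on the allyl sulfoxide rearrangement, `CC(C)[S@@:5]([CH2:1][CH:3]=[CH2:7])=[O:2]>>CC(C)[S:5][O:2][CH2:7][CH:3]=[CH2:1]`.

What the drawing shows. In `CC(C)[S@@:5]([CH2:1][CH:3]=[CH2:7])=[O:2]` the sulfur S5 carries three things: an isopropyl group, the oxygen O2, and the allyl chain. The chain is attached through its methylene carbon C1; then comes C3, then the terminal alkene carbon C7. In `CC(C)[S:5][O:2][CH2:7][CH:3]=[CH2:1]` the isopropyl group is still on S5, but the allyl chain now hangs on O2, and it is attached through C7. So the chain has been turned end for end. C7-O2 forms and C1-S5 breaks. C3-C1 rises to a double bond, C7-C3 drops to a single bond, and S5-O2 drops to a single bond. The atoms involved are S5, O2, C7, C3 and C1, and they close a ring of five atoms at the transition state. The isopropyl group takes no part in the bond changes as drawn.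

Questions to carry along the path. Where in the stretch of bond changes does the transition state lie? Do the bond changes come in one go or in separate stages? At the top, how do the forming and the breaking bond compare? How high is the climb, and where does the energy stand near the product end?

Conventions, so I know later what I wrote down: bond orders are Wiberg bond orders in the IAO basis, and barriers are counted from the minimum at the reactant end of the path; unless something else is named they are given in electronic energy, in the gas phase, at B3LYP-D3(BJ)/def2-SVP.

Walking from the reactant end, the thing to watch is the pair of contacts at the two ends of the allyl chain, oxygen to C7 and sulfur to C1. The calculation gives a point near the middle: at 49% of the stretch of the path in which the bonds change the electronic energy at B3LYP-D3(BJ)/def2-SVP in the gas phase is 12.6 kcal/mol above the minimum at the reactant end of the path, with C7-O2 at 2.18 Å (bond order 0.28), C1-S5 at 2.42 Å (0.42).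

Next question is where the top is. According to the calculation, the transition state comes at 56% of the stretch of the path in which the bonds change. Judged by how far the bond changes have come, the transition state is central. For the two contacts there, the calculation says that at the transition state, C7-O2 is less advanced than C1-S5. On the shape of the whole event, along the path the bonds change in one stage.

Now the height. The path itself gives a barrier of 13.0 kcal/mol in electronic energy above the minimum at the reactant end of the path at B3LYP-D3(BJ)/def2-SVP in the gas phase. A single point on the same geometry gives a barrier of 25.7 kcal/mol in electronic energy above the minimum at the reactant end of the path at ωB97M-V/def2-TZVP//B3LYP-D3(BJ)/def2-SVP in the gas phase. Keep both numbers side by side whenever I quote this step.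

Last, look at the product end, where the chain is attached through oxygen and the sulfur to carbon contact is the one to check. There the calculation finds that at 97% of the stretch of the path in which the bonds change the electronic energy at B3LYP-D3(BJ)/def2-SVP in the gas phase is -1.1 kcal/mol above the minimum at the reactant end of the path, with C7-O2 at 1.47 Å (bond order 0.89), C1-S5 at 2.86 Å (0.05).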